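At the reactant end of the path stands `Fc1ccc([CH:5]=[O+:1][BH3-:7])cc1`, and a sceptic starts by reading it atom by atom. A benzene ring carries fluorine at one position and, para to it, C5. C5 bears one hydrogen of its own and is doubly bonded to O1. O1 carries a positive formal charge and is bonded to B7. B7 carries a negative formal charge and holds three hydrogens, and one of these, H7, is the atom to watch. No bond between H7 and C5 is drawn here.

The whole change, as drawn, is `Fc1ccc([CH:5]=[O+:1][BH3-:7])cc1>>Fc1ccc([CH2:5][O:1][BH2:7])cc1`. As drawn, from left to right, this step is a hydride shift from boron to carbon in the Lewis adduct of a borane and a carbonyl compound.

Set the two sides next to each other and compare. Four named atoms carry the story: C5, O1, B7 and H7. The ring and its fluorine are drawn alike on both sides. H7-C5 forms. B7-H7 breaks. C5-O1 drops to a single bond. In `[BH2:7][O:1][CH2:5]c1ccc(F)cc1` both formal charges are gone, B7 keeps two hydrogens, and C5 holds two. All of that is bookkeeping from the drawing. Energies and positions on the path have to come from the calculation, and two conventions go down now so that nothing need be taken on trust later.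

What follows is electronic energy at B3LYP-D3(BJ)/def2-SVP in the gas phase wherever nothing else is named, with each barrier counted from the minimum at the reactant end of the path. By bond order is meant the Wiberg bond order in the IAO basis.

Take H7 itself. Where does it stand between B7 and C5 at the start of the stretch? In the calculation, at 2% of the stretch of the path in which the bonds change the electronic energy at B3LYP-D3(BJ)/def2-SVP in the gas phase is 15.2 kcal/mol above the minimum at the reactant end of the path, with H7-C5 at 2.17 Å (bond order 0.04), B7-H7 at 1.24 Å (0.91).

Where does the transition state lie along that stretch? The transition state comes at 18% of the stretch of the path in which the bonds change. How high is it? The calculation finds a barrier in electronic energy above the minimum at the reactant end of the path at B3LYP-D3(BJ)/def2-SVP in the gas phase that comes to 15.8 kcal/mol. Beside it stands a barrier in electronic energy above the minimum at the reactant end of the path at ωB97M-V/def2-TZVP//B3LYP-D3(BJ)/def2-SVP in the gas phase that comes to 13.7 kcal/mol.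

And how far have the bond changes come there? Judged by how far the bond changes have come at the transition state, 14% on average (under 40% early, over 60% late), the transition state is early; the per cent of the stretch says where it lies on the way, which is another measure. The path runs in one stage.

Further on, where does H7 stand between B7 and C5? On the computed path, at 26% of the stretch of the path in which the bonds change the electronic energy at B3LYP-D3(BJ)/def2-SVP in the gas phase is 15.6 kcal/mol above the minimum at the reactant end of the path, with H7-C5 at 1.85 Å (bond order 0.15), B7-H7 at 1.27 Å (0.74).

The point at 26% of that stretch is not the path's end: its energy stands 45.9 kcal/mol above the minimum at the product end of the path. The step carries a -30.3 kcal/mol reaction energy in electronic energy between the minima at the two ends of the path at B3LYP-D3(BJ)/def2-SVP in the gas phase.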